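Question: how does the ring of `O=C1CCC1` come apart into `C=C` and `C=C=O`, what does the saddle point look like, and how high is the barrier?

Read the labelled reaction, `O=[C:7]1[CH2:6][CH2:5][CH2:3]1>>[CH2:3]=[CH2:5].O=[C:7]=[CH2:6]`. The reactant is a ring of four carbon atoms. C7 bears the carbonyl oxygen and is bonded to the two methylene carbons C6 and C3. C5 is the methylene carbon opposite the carbonyl group, bonded to C6 and C3. Two ring bonds have to go: C7-C3 breaks and C6-C5 breaks. The two ring bonds that remain change too: C7-C6 rises to a double bond, and C5-C3 rises to a double bond. The reacting atoms at the transition state form a ring of four atoms.

The forecaster reasoned that this step is the reverse of an addition in which the alkene attacks the electrophilic carbon C7. It reasoned that the bond at C7 would therefore be the tighter one at the saddle point, so that C6-C5 should be largely broken and C7-C3 only stretched. The forecaster argued that whatever charge or radical character is left on C6 would be stabilised by the neighbouring carbonyl group. For the barrier, the forecaster thought that the reaction should cost energy overall, and that the back reaction would add a barrier of its own on top of that cost.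

The data set of Grambow, Pattanaik and Green gives the saddle point and the energies at ωB97X-D3/def2-TZVP: electronic energies in the gas phase, each side as the set optimised it, the molecules of a side together as one complex. Ours, at B3LYP-D3(BJ)/def2-SVP on the set's geometries, are the bond orders (Wiberg, IAO basis), the IAO charges and any energy named at that level. The set checked that the motion of the imaginary mode fits the bonds that change, and it reports no path followed down from the saddle point.

In the four-membered ring the calculation has C7-C3 measuring 1.53 Å in the reactant and C6-C5 measuring 1.55 Å. At the saddle point, C6-C5 at the transition state, 2.43 Å, is longer than C7-C3, 1.75 Å. On the bond next to the carbonyl carbon, the blind forecast of 1.75 Å for C7-C3 at the transition state was exactly right, which counts as a hit. The forecast of 2.40 Å for C6-C5 was 0.03 Å too short, which counts as a hit.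

How far has each bond come? The bond orders answer: C7-C3 has made 40% of its change in bond order, and C6-C5 has made 69% of its change in bond order. Concerning the two breaking bonds, the blind forecast that C6-C5 would be further along than C7-C3 at the transition state holds: C6-C5 is further along than C7-C3 at the transition state. The two remaining ring bonds show a C7-C6 bond order of 1.40 at the transition state and a C5-C3 bond order of 1.31. As for where the saddle point stands between the two sides, the transition state is central.

Now the energies. The climb comes out as a 58.9 kcal/mol barrier above the reactant. The blind forecast of 58.0 kcal/mol for the barrier was 0.9 kcal/mol too low, which counts as a hit. Comparing the two sides yields a 26.9 kcal/mol reaction energy. For the back reaction there remains a reverse barrier of 32.0 kcal/mol above the products' complex.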